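Given one ether and one set of bond changes, what separates a chair transition state from a boat transition state?

The ether is `C=C(C)OC/C=C/C1CC1`, and its reacting atoms carry the labels in `C[C:8](=[CH2:9])[O:2][CH2:6]/[CH:4]=[CH:1]/C1CC1`. Read from one end of the chain, C9 is a terminal methylene joined by a double bond to C8, and C8 also bears a methyl group and the oxygen O2. O2 is joined to the methylene carbon C6, C6 to C4, and C4 by a double bond to C1, which carries the cyclopropyl group. The whole change is `C[C:8](=[CH2:9])[O:2][CH2:6]/[CH:4]=[CH:1]/C1CC1>>C[C:8]([CH2:9][C@@H:1](C1CC1)[CH:4]=[CH2:6])=[O:2]`.

Six bonds change. C9-C1 forms and O2-C6 breaks. C8-O2 rises to a double bond, and C6-C4 rises to a double bond as well. C9-C8 drops to a single bond, and C4-C1 drops to a single bond. The product `[CH2:6]=[CH:4][C@@H:1]([CH2:9][C:8](C)=[O:2])C1CC1` is a ketone: C8 holds the carbonyl oxygen O2, and C1 holds the cyclopropyl group, the vinyl group made of C4 and C6, and the methylene C9.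

Both paths make and break the very same bonds and reach the same product. They go by two names: at the transition state the reacting atoms O2, C6, C4, C1, C9 and C8 form a ring of six atoms, a chair on one path and a boat on the other. Three questions stand open. How do the two transition states compare in their changing bonds? How high is each barrier? And what, among the distances, goes with the barrier?

Take the chair path first, at the two bonds that form and break across the ring. The calculation places them at 2.36 Å for C9-C1 and 1.95 Å for O2-C6 at the chair transition state. The second measure here is bond order: bond orders are Wiberg bond orders in the IAO basis, at B3LYP-D3(BJ)/def2-SVP. Which of the two bonds has moved further from its starting order in the chair? O2-C6 is further along than C9-C1 at the chair transition state.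

The boat path is the next to follow, through the same pair of bonds. Its optimised saddle point has 2.44 Å for C9-C1 and 2.01 Å for O2-C6 at the boat transition state. Which bond has come further there? At the boat transition state, O2-C6 is further along than C9-C1. Placed beside each other, the two paths are about the same in the share of its change in bond order that C9-C1 has made and the share of its change in bond order that O2-C6 has made, all at the transition state. Where along the reaction path do the two saddle points stand? The transition state is central in both paths.

The question of height comes next. Before any value, the convention: what follows is electronic energy at ωB97M-V/def2-TZVP on geometries from B3LYP-D3(BJ)/def2-SVP in the gas phase wherever nothing else is named, with each barrier counted from the reactant at its lowest located minimum. Both paths share a starting structure and a product, and the overall change is the place to start: the reaction energy in electronic energy between the separate, relaxed molecules of the two sides at ωB97M-V/def2-TZVP//B3LYP-D3(BJ)/def2-SVP in the gas phase on the chair path, -17.5 kcal/mol, and that on the boat path, -17.5 kcal/mol, are about the same. Then the barriers, the question on which the fork turns. Going from the chair path to the boat path raises the barrier in electronic energy above the reactant at its lowest located minimum at ωB97M-V/def2-TZVP//B3LYP-D3(BJ)/def2-SVP in the gas phase by 3.2 kcal/mol, from 32.3 kcal/mol to 35.5 kcal/mol. Between the two, the chair path is favoured over the boat path, of the paths computed. The barriers can also be read at the level of the geometries: the barrier in electronic energy above the reactant at its lowest located minimum at B3LYP-D3(BJ)/def2-SVP in the gas phase on the boat path, 29.1 kcal/mol, is higher than that on the chair path, 26.8 kcal/mol.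

What remains is the geometry of the two saddle points, one bond at a time. For the bond that breaks, O2-C6 at the chair transition state, 1.95 Å, is shorter than that bond at the boat transition state, 2.01 Å. For the bond that forms, C9-C1 at the chair transition state, 2.36 Å, is shorter than that bond at the boat transition state, 2.44 Å. Does the C9-C1 distance at the transition state go along with the barrier? In this pair the lower barrier in electronic energy above the reactant at its lowest located minimum at ωB97M-V/def2-TZVP//B3LYP-D3(BJ)/def2-SVP in the gas phase goes with the shorter C9-C1 distance at the transition state.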